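In `C/[C:5](=[CH:2]/[C:9](C(F)(F)F)=[O:7])[O:4][C:8](=O)c1ccoc1>>C[C:5](/[CH:2]=[C:9](/C(F)(F)F)[O:7][C:8](=O)c1ccoc1)=[O:4]`, C8 is the carbonyl carbon of an acyl group that carries a furan ring. On the left this acyl group sits on O4, and O4 is bonded to C5, which also bears a methyl group and a double bond to C2. C2 carries one hydrogen and is joined to C9, and C9 bears a trifluoromethyl group and a double bond to O7. The two oxygens thus stand at the two ends of a three-carbon chain, one at the methyl end and one at the trifluoromethyl end. As drawn, from left to right, this step is a 1,5-shift of an acyl group between the two oxygens of an enol ester of a 1,3-dicarbonyl compound. O7-C8 forms and O4-C8 breaks. In the same step C2-C5 drops to a single bond, C9-C2 rises to a double bond, O7-C9 drops to a single bond and C5-O4 rises to a double bond.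

The saddle point of this step and the minima on both sides were optimised at B3LYP-D3(BJ)/def2-SVP in gas phase; every other level here is a single point on those geometries. How high is the barrier of this step, and by how much does the number differ from level to level? Barriers are counted from the reactant at its lowest located minimum; unless something else is named they are given in electronic energy, in the gas phase, at B3LYP-D3(BJ)/def2-SVP.

The shifts come in turn, one level after another. The first single point is B3LYP/6-31G(d). Going from B3LYP-D3(BJ)/def2-SVP to B3LYP/6-31G(d)//B3LYP-D3(BJ)/def2-SVP, in electronic energy in the gas phase, moves the barrier, counted from the reactant at its lowest located minimum, by 0.0 kcal/mol, which counts as about the same. The second single point keeps the name of the geometry's own level and changes the basis set. Going from B3LYP-D3(BJ)/def2-SVP to B3LYP-D3(BJ)/def2-TZVP//B3LYP-D3(BJ)/def2-SVP, in electronic energy in the gas phase, moves the barrier, counted from the reactant at its lowest located minimum, by 0.2 kcal/mol, which counts as about the same. The third single point carries another functional on that same basis set. Going from B3LYP-D3(BJ)/def2-SVP to M06-2X/def2-TZVP//B3LYP-D3(BJ)/def2-SVP, in electronic energy in the gas phase, raises the barrier, counted from the reactant at its lowest located minimum, by 4.9 kcal/mol.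

The barriers themselves come next, in the same order of levels. For the step from O4 to O7, the barrier in electronic energy above the reactant at its lowest located minimum in the gas phase, always with the saddle point and the minima on both sides as optimised at B3LYP-D3(BJ)/def2-SVP, comes to 16.9 kcal/mol at B3LYP-D3(BJ)/def2-SVP, 16.9 kcal/mol at B3LYP/6-31G(d), 17.1 kcal/mol at B3LYP-D3(BJ)/def2-TZVP and 21.8 kcal/mol at M06-2X/def2-TZVP.

Each side holds one ketone carbonyl and one enol ester oxygen, so the two sides differ in which end of the chain bears the acyl group. How much energy lies between them? The balance between the two sides opens with a reaction energy of 0.1 kcal/mol in electronic energy between the separate, relaxed molecules of the two sides at B3LYP-D3(BJ)/def2-SVP in the gas phase. Next stands a reaction energy of 0.0 kcal/mol in electronic energy between the separate, relaxed molecules of the two sides at B3LYP/6-31G(d)//B3LYP-D3(BJ)/def2-SVP in the gas phase. Then comes a reaction energy of 0.5 kcal/mol in electronic energy between the separate, relaxed molecules of the two sides at B3LYP-D3(BJ)/def2-TZVP//B3LYP-D3(BJ)/def2-SVP in the gas phase. The row closes with a reaction energy of -0.1 kcal/mol in electronic energy between the separate, relaxed molecules of the two sides at M06-2X/def2-TZVP//B3LYP-D3(BJ)/def2-SVP in the gas phase.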